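What could the forecaster see? It saw the structures, the bonds that change, the level, the medium and what was asked, and it saw no number of the calculation. The step before it was `Cc1ccc[n:8]c1.C[CH2:5][Cl:1]>>Cc1ccc[n+:8]([CH2:5]C)c1.[Cl-:1]`. The step drawn here, read from left to right, is a Menshutkin-type alkylation of an azine at nitrogen by an alkyl halide. Partner A is `Cc1ccc[n:8]c1`, which bears N8, and partner B is `C[CH2:5][Cl:1]`, which bears Cl1 and C5.

What do the drawn structures settle? The ring of partner A has six atoms, N8 among them, and it carries a methyl group. Partner B is a two-carbon chain with Cl1 on C5. N8-C5 forms and C5-Cl1 breaks. The left side is neutral, and the right side holds a ring cation beside a chloride anion.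

How high should the barrier be? The forecaster reasoned that chloride was a moderate leaving group and that the ring nitrogen was a nucleophile of middling strength. The forecaster argued that the polar medium would ease the charge-separated transition state and would still leave a climb. The ring methyl group should help N8 slightly, and the alkyl substituent on C5 should slow the attack somewhat. The forecaster judged neither effect large and guessed a barrier typical of an alkyl chloride with an azine in a polar medium.

What should the transition state look like? The forecaster reasoned that C5-Cl1 would have to stretch considerably to develop the charge separation. It expected N8-C5 to stay clearly longer than in the product. It expected a comparable extension of both bonds, guessed a length for each and judged the transition state central.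

Now the calculation. What do the separated partners offer before any bond changes? Partner A brings the HOMO of partner A at -7.2 eV at B3LYP-D3(BJ)/ma-def2-SVP (with p functions on hydrogen) and the LUMO of partner A at -1.2 eV at B3LYP-D3(BJ)/ma-def2-SVP (with p functions on hydrogen). Partner B brings the HOMO of partner B at -8.3 eV at B3LYP-D3(BJ)/ma-def2-SVP (with p functions on hydrogen) and the LUMO of partner B at 0.1 eV at B3LYP-D3(BJ)/ma-def2-SVP (with p functions on hydrogen). The gap from the HOMO of partner A to the LUMO of partner B at B3LYP-D3(BJ)/ma-def2-SVP (with p functions on hydrogen), 7.3 eV, and the gap from the HOMO of partner B to the LUMO of partner A at B3LYP-D3(BJ)/ma-def2-SVP (with p functions on hydrogen), 7.2 eV, are about the same.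

How far apart do the reacting atoms stand at the saddle point? Partner B starts with C5-Cl1 at 1.84 Å at the reactant end of the path, and the optimised structure has C5-Cl1 at 2.35 Å at the transition state. The forecast of 2.40 Å for C5-Cl1 came out 0.05 Å too long, which counts as a hit.

The next bond to ask about is N8-C5. The product carries N8-C5 at 1.49 Å at the product end of the path, and the saddle point carries N8-C5 at 2.24 Å at the transition state. The forecast of 2.10 Å for N8-C5 came out 0.14 Å too short, which counts as a hit.

How high is the climb to that saddle point? Barriers are counted from the separated molecules; unless something else is named they are given in enthalpy, in a conductor-like polarizable continuum model of acetonitrile, at ωB97M-V/def2-TZVP//B3LYP-D3(BJ)/ma-def2-SVP (with p functions on hydrogen); the geometries were optimised in that medium too. The balance of the whole step is a reaction energy of -10.6 kcal/mol in enthalpy between the separate, relaxed molecules of the two sides at ωB97M-V/def2-TZVP//B3LYP-D3(BJ)/ma-def2-SVP (with p functions on hydrogen) in a conductor-like polarizable continuum model of acetonitrile. The calculation arrives at a barrier in enthalpy above the separated molecules at ωB97M-V/def2-TZVP//B3LYP-D3(BJ)/ma-def2-SVP (with p functions on hydrogen) in a conductor-like polarizable continuum model of acetonitrile that comes to 20.4 kcal/mol. The blind forecast of 24.0 kcal/mol for the barrier in enthalpy above the separated molecules at ωB97M-V/def2-TZVP//B3LYP-D3(BJ)/ma-def2-SVP (with p functions on hydrogen) in a conductor-like polarizable continuum model of acetonitrile came out 3.6 kcal/mol too high.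

How does the path run? Along the path the bonds change in one stage.

What has passed between the partners at the transition state? The charges are IAO charges and the bond orders are of Wiberg's kind, in the IAO basis, at B3LYP-D3(BJ)/ma-def2-SVP (with p functions on hydrogen). Partner A has given up 0.22 e of charge at the transition state, and partner B has taken up 0.22 e of charge at the transition state.

How far have the two bonds come at that point? The structure carries an N8-C5 bond order of 0.29 at the transition state and a C5-Cl1 bond order of 0.47. N8-C5 has made 30% of its change in bond order, and C5-Cl1 has made 51% of its change in bond order. On average the two forming and breaking bonds stand at 41% of their change in bond order. The blind forecast that the transition state would be central holds: the transition state is central.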